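The two partners are `C[C:7](=[O:9])O` and `N[CH:8]=[O:2]`. In the acid, the carbonyl carbon C7 carries a methyl group and a hydroxyl group and is doubly bonded to O9. In the amide, the carbonyl carbon C8 carries a hydrogen and an amino group and is doubly bonded to O2. The product `C[C:7]1(O)[O:2][CH:8](N)[O:9]1` is a ring of four atoms in which carbon and oxygen alternate: C7, O2, C8, O9. Two bonds must be made to reach it. C7-O2 forms between the acid carbon and the amide oxygen. O9-C8 forms between the acid oxygen and the amide carbon. C7-O9 drops to a single bond. C8-O2 drops to a single bond. No bond is broken outright, and the reacting atoms form a ring of four atoms at the transition state.

What would one expect from these structures alone? The forecaster reasoned that the amino nitrogen pushes electron density onto O2 and that this oxygen should therefore be the richer of the two. It reasoned that the hydroxyl group on C7 is a weaker donor than an amino group, so that C7 should be the more electrophilic carbon. From this polarity the forecaster expected O2 to attack C7 first, with O9 expected to close onto C8 afterwards. The forecaster thought that the charge-separated arrangement in between would be no true minimum. It therefore expected a single transition state, with the second bond expected to catch up beyond it, a course that the forecaster pictured as two stages. The forecaster judged that the closure gives up two pi bonds for a small ring, so that the product should lie above the reactants. On that reasoning the transition state was expected to be late, with the ring largely made. The forecaster also expected the barrier to be large for a closure of this kind, with the amide donor expected to give only some polar help.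

Two conventions are needed to follow the path. For the energies, the level is B3LYP-D3(BJ)/def2-SVP in the gas phase and the energies are given in electronic energy, unless something else is named; a barrier is counted from the complex of the two partners. For the bonds, the bond orders are of Wiberg's kind, in the IAO basis and the charges are IAO charges.

The place to look just below the summit is the pair of new carbon-oxygen contacts across the ring: 48% into the stretch of the path in which the bonds change, the electronic energy at B3LYP-D3(BJ)/def2-SVP in the gas phase stands at 47.9 kcal/mol above the complex of the two partners; C7-O2 is 1.75 Å long (bond order 0.43), O9-C8 is 1.93 Å long (0.27). Where does the summit itself stand? According to the calculation, the transition state comes at 54% of the stretch of the path in which the bonds change. On its position, the blind forecast that the transition state would be late does not hold: judged by how far the bond changes have come, the transition state is central.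

How high is the summit? The calculation gives a barrier of 48.5 kcal/mol in electronic energy above the complex of the two partners at B3LYP-D3(BJ)/def2-SVP in the gas phase. A single-point energy on the same geometry gives a barrier of 46.2 kcal/mol in electronic energy above the complex of the two partners at ωB97M-V/def2-TZVP//B3LYP-D3(BJ)/def2-SVP in the gas phase. On the height, the blind forecast of 45.0 kcal/mol for the barrier in electronic energy above the complex of the two partners at B3LYP-D3(BJ)/def2-SVP in the gas phase came out 3.5 kcal/mol too low.

Next comes the question of how the two new bonds share the path. In the calculation, C7-O2 reaches half of its change at 50% of the stretch of the path in which the bonds change, and O9-C8 reaches half of its change at 61% of that stretch. On the sequence, the blind forecast that C7-O2 would change before O9-C8 along the path has the numbers leaning in its favour: they put C7-O2 ahead, though not by enough on every measure for a firm call. On the course of the path, the forecast that the path would run in two stages does not hold: the path runs in one stage.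

What remains is the product end, where the four ring atoms are to be inspected once again: 97% into the stretch of the path in which the bonds change, the electronic energy at B3LYP-D3(BJ)/def2-SVP in the gas phase stands at 33.4 kcal/mol above the complex of the two partners; C7-O2 is 1.45 Å long (bond order 0.86), O9-C8 is 1.53 Å long (0.80).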